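Student: How high is the barrier for this fragmentation, and how far does the number depend on the level named beside it?

Tutor: Let us start with the molecule as drawn, `O=[C:5](C[CH:9](O)[CH:3]=O)[OH:6]`. C5 is the carbon of the carboxylic acid group, and O6 is the oxygen of its hydroxyl group. One methylene group stands between C5 and C9. C9 bears a hydroxyl group of its own and the aldehyde carbon C3. The products are `O=[C:5]1C[CH:9]1O` and `O=[CH:3][OH:6]`. Reading the labels across, C9 gives up its aldehyde carbon, so C9-C3 breaks, and C5 gives up its hydroxyl oxygen, so C5-O6 breaks. In exchange, C9-C5 forms, which closes a three-membered carbon ring with the methylene group, and C3-O6 forms, which turns the aldehyde fragment into the second product. Two bonds break and two bonds form in the same step. At the saddle point the reacting atoms C9, C3, O6 and C5 make up a ring of four atoms.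

What does such a four-atom exchange cost? And what separates the two ends of the path in energy? A convention comes before any value: energies are given in electronic energy at B3LYP-D3(BJ)/def2-SVP in the gas phase, unless something else is named, and a barrier is counted from the minimum at the reactant end of the path. For the climb, the optimised saddle point and reactant minimum yield a barrier of 99.0 kcal/mol in electronic energy above the minimum at the reactant end of the path at B3LYP-D3(BJ)/def2-SVP in the gas phase. Between the two end minima the calculation finds a 47.3 kcal/mol reaction energy in electronic energy between the minima at the two ends of the path at B3LYP-D3(BJ)/def2-SVP in the gas phase.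

Now your second question: what do other levels say on these same optimised structures? Every other level is a single point on them. As a survey, on the geometries optimised at B3LYP-D3(BJ)/def2-SVP, the saddle point's and those of the minima on both sides, the barrier in electronic energy above the minimum at the reactant end of the path in the gas phase comes to 99.0 kcal/mol at B3LYP-D3(BJ)/def2-SVP, 99.2 kcal/mol at B3LYP/def2-SVP, 98.9 kcal/mol at M06-2X/def2-TZVP and 99.8 kcal/mol at ωB97M-V/def2-TZVP. Taking the shifts one level at a time, in electronic energy in the gas phase, the change from B3LYP-D3(BJ)/def2-SVP to B3LYP/def2-SVP//B3LYP-D3(BJ)/def2-SVP moves the barrier, counted from the minimum at the reactant end of the path, by 0.2 kcal/mol, which counts as about the same. With the next level, in electronic energy in the gas phase, the change from B3LYP-D3(BJ)/def2-SVP to M06-2X/def2-TZVP//B3LYP-D3(BJ)/def2-SVP moves the barrier, counted from the minimum at the reactant end of the path, by 0.1 kcal/mol, which counts as about the same. Finally, in electronic energy in the gas phase, the change from B3LYP-D3(BJ)/def2-SVP to ωB97M-V/def2-TZVP//B3LYP-D3(BJ)/def2-SVP moves the barrier, counted from the minimum at the reactant end of the path, by 0.8 kcal/mol, which counts as about the same.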